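How far apart do two kinds of calculation put the barrier of this step, and what do I allow for on the next step like it?

Begin with the groups on and next to the reacting atoms, as drawn in this step: `[H]/[N:6]=[C:9](\N)[CH2:8][CH:1](C)[CH2:7]O>>N[C:9]([NH2:6])=[CH2:8].C/[CH:1]=[CH:7]\O`. Steps of two public data sets, computed anew, with the same pattern of forming, breaking and order-changing bonds between the same elements make up its class.

The reactant `[H]/[N:6]=[C:9](\N)[CH2:8][CH:1](C)[CH2:7]O` is an open chain of four carbons, C9, C8, C1 and C7, and no atom in it carries a formal charge. At one end stands C9, which bears two nitrogens: N6, joined to C9 by a double bond and carrying one hydrogen of its own, and an amino group joined by a single bond. Next comes C8, a methylene carbon. C1 bears one hydrogen and a methyl group, and it links C8 to C7. At the other end, C7 bears the hydroxyl group and two hydrogens, and one of these two is H7, the hydrogen that changes partner.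

The step takes H7 from C7 to N6: C7-H7 breaks and N6-H7 forms. The chain is cut in its middle, where C1-C8 breaks, and one molecule becomes two. At the saddle point the reacting atoms form a ring of six atoms: N6, C9, C8, C1, C7 and H7.

The products carry what is new. In `[CH2:8]=[C:9](N)[NH2:6]`, C9-C8 rises to a double bond and C9-N6 drops to a single bond, so C9 bears two amino groups and C8 is a methylene end. In `C/[CH:1]=[CH:7]\O`, C7-C1 rises to a double bond, with the methyl group on C1 and the hydroxyl group on C7.

The geometries come from B3LYP-D3(BJ)/def2-SVP; the barriers, electronic energies in the gas phase, count from the minimum at the reactant end of the path. The barrier of this step: 66.6 kcal/mol at M06-2X/def2-TZVP; 67.9 kcal/mol at ωB97M-V/def2-TZVP; the move, +1.3 kcal/mol. The class's own record, 41 steps computed alike: a median move of +1.7 kcal/mol, eight of ten from +0.6 kcal/mol to +2.3 kcal/mol: this step lies inside that span. What to allow for on a next step of this class computed alike: 1.1 kcal/mol around the barrier at M06-2X/def2-TZVP with the class's median added, as in eight of ten or more of these steps. For this step the sum is 68.3 kcal/mol and the barrier at ωB97M-V/def2-TZVP 67.9 kcal/mol: 0.4 kcal/mol apart, within the allowance; with nothing added the two barriers lie 1.3 kcal/mol apart; this step is one of the 41 steps counted.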